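Groups at the reacting atoms, as drawn: `C/[N+:9]([CH2-:10])=[CH:7]/[C:6](C)=[O:2].CC(=O)N[CH:8]=[CH2:1]>>CC(=O)N[C@@H:8]1[CH2:10][N:9](C)[C@@H:7]([C:6](C)=[O:2])[CH2:1]1`. As drawn, from left to right, this step is a 1,3-dipolar cycloaddition of an azomethine ylide to an alkene. The ylide, `[CH2-:10]/[N+:9](C)=[CH:7]\[C:6](C)=[O:2]`, is a chain of three atoms: C7, N9 and C10. C7 carries one hydrogen and an acetyl group, whose carbonyl carbon is C6 and whose oxygen is O2. N9, the middle atom, carries a methyl group and the formal positive charge, and is double-bonded to C7. C10 is a methylene end with the formal negative charge. The alkene, `[CH2:1]=[CH:8]NC(C)=O`, has C8 and C1 as its two carbons: C8 carries one hydrogen and the acetamido group, attached through its nitrogen, and C1 is a bare methylene end. Two bonds form in the step: C7-C1 joins the acetyl-bearing carbon to the methylene end of the alkene, and C10-C8 joins the methylene end of the ylide to the acetamido-bearing carbon. C1-C8 and C7-N9 each drop to a single bond. New in the product is a five-membered ring of C7, N9, C10, C8 and C1 with no formal charges; C7 bears the acetyl group and C8 the acetamido group, each at a drawn stereocentre, and N9 is a ring amine bearing its methyl. The transition state in question is endo, with the C6-O2 carbonyl group s-cis to the C7-N9 double bond. B3LYP-D3(BJ)/def2-SVP for energies, geometries and harmonic frequencies alike, ideal gases at 298.15 K and 1 atm each; in this class two molecules meet at the saddle point, and barriers count from the separated molecules. A free energy of activation holds more than the electronic barrier: the changes in zero-point energy and thermal enthalpy, and the entropy change times minus the temperature. The correction of +15.3 kcal/mol carries this step's electronic barrier, 4.3 kcal/mol, to the barrier in free energy, 19.6 kcal/mol. The entropy term alone comes to +14.1 kcal/mol: at the saddle point two molecules move as one unit, and free motion has turned into vibration. +14.3 kcal/mol is the median correction over 170 of the class's steps, and +13.3 kcal/mol to +15.2 kcal/mol holds four in five of them; the step told here lies over that range. The class's lesson for a further step: electronic barrier plus 14.3 kcal/mol for the barrier in free energy; a margin of 1.0 kcal/mol covered at least four in five counted steps. Applied here the rule yields 18.6 kcal/mol, the calculation 19.6 kcal/mol; that leaves 1.0 kcal/mol, which is inside the margin; the margin is the greater distance from the median to an end of the range, so a step past the end nearer the median may still fall inside it.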